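`Cl[C:5]#[N+:9][N-:3]c1ccccc1.C[CH:6]=[CH2:1]`

The bonds to be made and broken, C5-C6, N3-C1 and C6-C1, are read off the labelled drawing `Cl[C:5]#[N+:9][N-:3]c1ccccc1.C[CH:6]=[CH2:1]>>C[C@H:6]1[C:5](Cl)=[N:9][N:3](c2ccccc2)[CH2:1]1`.

The step drawn here, read from left to right, is a 1,3-dipolar cycloaddition of a nitrile imine to an alkene.

The left side holds two molecules. One is the nitrile imine `Cl[C:5]#[N+:9][N-:3]c1ccccc1`, an open chain of C5, N9 and N3 with a carbon-nitrogen triple bond at the C5 end, a positive formal charge on N9 and a negative formal charge on N3. The other is propene, `[CH2:1]=[CH:6]C`, whose double bond joins C6 to C1. C5 carries chlorine and N3 a phenyl group; C6 bears the methyl group of propene, and C1 is a methylene end. The right side holds one molecule, `C[C@@H:6]1[CH2:1][N:3](c2ccccc2)[N:9]=[C:5]1Cl`, a five-membered ring of three carbons and two nitrogens: C5, N9, N3, C1 and C6. C5-C6 forms between the chlorine-bearing carbon and the methyl-bearing carbon. N3-C1 forms between the phenyl-bearing nitrogen and the methylene end. C6-C1 drops to a single bond. The carbon-nitrogen triple bond appears in the ring as a double bond, and the product is drawn with no formal charges. The drawing shows no bond lost outright. C6 is a stereocentre in the product, drawn with one configuration.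

Everything here is at B3LYP-D3(BJ)/def2-SVP in the gas phase, the geometries and harmonic frequencies too; for both reaction energies the reactant side's energy is taken off the product side's: a difference between the separate, relaxed molecules of the two sides; in this class two molecules become one; each species counts as an ideal gas at 1 atm, 298.15 K. For this step the calculation gives a reaction energy of -71.2 kcal/mol in electronic energy and of -52.7 kcal/mol in free energy: its correction is +18.5 kcal/mol. +14.6 kcal/mol is the entropy term by itself: two freely moving molecules have become one, which trades translation and rotation for vibration; the remaining +3.9 kcal/mol of the correction comes from zero-point energy and thermal enthalpy. Over 22,021 computed steps of every class in which two molecules become one (up to 28 non-hydrogen atoms), +18.1 kcal/mol is the median correction, and from +16.1 kcal/mol to +19.7 kcal/mol lie four in five; where no class is known, add 18.1 kcal/mol to the electronic reaction energy and keep a margin of 2.0 kcal/mol. That count is mostly of cycloadditions, though, and a whole class of any kind can lie outside its margin, often at about 15 kcal/mol. In this one class 324 steps are counted: median correction +19.0 kcal/mol, four fifths of them between +18.1 kcal/mol and +20.4 kcal/mol; this step lies inside that range. The class's rule gives a further step's reaction energy in free energy as its electronic reaction energy plus 19.0 kcal/mol, give or take 1.4 kcal/mol (how far that range reaches from its median); a margin here is on the correction alone, not on the reaction energy's own accuracy. This step by the coarser rule: -53.1 kcal/mol, against -52.7 kcal/mol from the calculation, a gap of 0.4 kcal/mol, inside that rule's margin of 2.0 kcal/mol. The class's rule on this step: -71.2 kcal/mol plus 19.0 kcal/mol gives -52.2 kcal/mol, 0.5 kcal/mol from the computed -52.7 kcal/mol, inside the class's margin of 1.4 kcal/mol; on this step the rule by the count of molecules is the closer of the two.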